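`F/[CH:4]=[CH:5]/[CH:10]=[CH:9]\[CH:8]=[CH:11]/[CH2:2]c1ccccc1`

H2-C2 has to break and H2-C4 has to form in `F/[CH:4]=[CH:5]/[CH:10]=[CH:9]\[CH:8]=[CH:11]/[CH2:2]c1ccccc1>>F[CH2:4]\[CH:5]=[CH:10]/[CH:9]=[CH:8]\[CH:11]=[CH:2]/c1ccccc1`. As drawn, from left to right, this step is a [1,7]-sigmatropic hydrogen shift. Along the chain the seven carbons read C4, C5, C10, C9, C8, C11, C2. The reactant is an open-chain triene with a benzyl-type end, and its three double bonds are C4-C5, C9-C10 and C8-C11, with single bonds C5-C10, C8-C9 and C2-C11 between and beyond them. C4, at one end of the chain, bears the fluorine and one hydrogen. C2, at the other end, is the one saturated carbon of the chain: it bears H2, a second hydrogen and the phenyl group. C5, C10, C9, C8 and C11 bear one hydrogen each. As drawn, the fluorine and C10 are trans across C4-C5, C5 and C8 are cis across C9-C10, and C9 and C2 are cis across C8-C11. The six bonds of the chain all take part. C2-C11 rises to a double bond, and so do C8-C9 and C5-C10. C8-C11 drops to a single bond, and so do C9-C10 and C4-C5. The fluorine keeps its place on C4 and the phenyl group keeps its place on C2; no phenyl carbon carries a label. New in the product: C4 is now the saturated carbon, bearing the fluorine, the former H2 and a second hydrogen, and C2 is now a vinylic carbon bearing one hydrogen and the phenyl group, with all three double bonds drawn cis. In this class one molecule passes through the saddle point; level, geometries and harmonic frequencies: B3LYP-D3(BJ)/def2-SVP, gas phase; both barriers count from the reactant at its lowest located minimum. Vibrations keep half a quantum each even at absolute zero: the zero-point energy; its change on the way to the saddle point goes into the barrier. 21.7 kcal/mol in electronic energy, 19.0 kcal/mol with zero-point energy: a correction of -2.7 kcal/mol. Four in five of 333 counted reactions of the class show a correction from -3.0 kcal/mol to -2.2 kcal/mol, median -2.6 kcal/mol. A margin of 0.4 kcal/mol around the electronic barrier less 2.6 kcal/mol took in at least four in five of these reactions: keep it for a further reaction. What the median correction gives here, 19.1 kcal/mol, misses the computed 19.0 kcal/mol by 0.1 kcal/mol: inside the margin.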